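The question is how high the barrier of this step is, and how that height depends on the starting point of the count and on the level of theory.

In `c1ccc([C:3]#[N+:1][CH2-:9])cc1`, C3 carries a phenyl ring and is joined to N1, which stands between C3 and the methylene carbon C9; N1 bears the formal positive charge and C9 the formal negative charge. In `Fc1ccc([C:6]#[CH:4])cc1`, C6 carries a fluorophenyl ring, while C4 is the terminal alkyne carbon with its one hydrogen. The step as drawn is `c1ccc([C:3]#[N+:1][CH2-:9])cc1.Fc1ccc([C:6]#[CH:4])cc1>>Fc1ccc([C:6]2=[CH:4][CH2:9][N:1]=[C:3]2c2ccccc2)cc1`. The step drawn here, read from left to right, is a 1,3-dipolar cycloaddition of a nitrile ylide to an alkyne. Two bonds form, C3-C6 and C9-C4. The product `Fc1ccc(C2=CCN=C2c2ccccc2)cc1` has a five-membered ring holding one nitrogen.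

The forecaster reasoned that this addition would be intrinsically easy. It thought the phenyl ring on C3 stabilised the ylide by conjugation and would be pulled out of it in the transition state. It reasoned that this would add somewhat to the barrier. The forecaster reasoned that two sigma bonds would replace two pi bonds and that the reaction energy would be negative. It judged that lost ylide stabilisation and lost aryl conjugation would temper this.

Unless something else is named, an energy here is an electronic energy at ωB97M-V/def2-TZVP on geometries from B3LYP-D3(BJ)/def2-SVP in the gas phase and a barrier is counted from the separated molecules. The calculation finds a barrier of 6.5 kcal/mol in electronic energy above the separated molecules at ωB97M-V/def2-TZVP//B3LYP-D3(BJ)/def2-SVP in the gas phase. As for the height of the saddle point, the blind forecast of 9.0 kcal/mol for the barrier in electronic energy above the separated molecules at ωB97M-V/def2-TZVP//B3LYP-D3(BJ)/def2-SVP in the gas phase turned out 2.5 kcal/mol too high.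

Two partners can also start from the complex that they form, the minimum at the reactant end of the path. For the same saddle point this second zero gives a barrier of 13.5 kcal/mol in electronic energy above the complex of the two partners at ωB97M-V/def2-TZVP//B3LYP-D3(BJ)/def2-SVP in the gas phase. The two zeros also stand apart at the level of the geometries. Counted from the complex of the two partners the barrier in electronic energy at B3LYP-D3(BJ)/def2-SVP in the gas phase is 9.0 kcal/mol higher than counted from the separated molecules. One caution: in a basis of this size each partner borrows the other's basis functions once the two are close, which lowers the complex and the transition state by a few kcal/mol against the separated molecules (basis-set superposition).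

Next comes the level of theory, with the geometries held fixed. The barrier in electronic energy above the separated molecules in the gas phase, always with the saddle point and the minima on both sides as optimised at B3LYP-D3(BJ)/def2-SVP, comes to 3.2 kcal/mol at B3LYP-D3(BJ)/def2-SVP, 5.8 kcal/mol at M06-2X/6-311+G(d,p), 4.9 kcal/mol at M06-2X/6-31G(d), 3.6 kcal/mol at PBE0-D3(BJ)/def2-TZVP and 6.5 kcal/mol at ωB97M-V/def2-TZVP. Measured as a shift, set against B3LYP-D3(BJ)/def2-SVP, M06-2X/6-311+G(d,p)//B3LYP-D3(BJ)/def2-SVP raises the barrier, counted from the separated molecules, by 2.6 kcal/mol; both barriers are in electronic energy in the gas phase. For the second basis of that functional, set against B3LYP-D3(BJ)/def2-SVP, M06-2X/6-31G(d)//B3LYP-D3(BJ)/def2-SVP raises the barrier, counted from the separated molecules, by 1.7 kcal/mol; both barriers are in electronic energy in the gas phase. In the third comparison, set against B3LYP-D3(BJ)/def2-SVP, PBE0-D3(BJ)/def2-TZVP//B3LYP-D3(BJ)/def2-SVP moves the barrier, counted from the separated molecules, by 0.4 kcal/mol: the two values count as about the same; both barriers are in electronic energy in the gas phase.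

The step closes with a -95.0 kcal/mol reaction energy in electronic energy between the separate, relaxed molecules of the two sides at ωB97M-V/def2-TZVP//B3LYP-D3(BJ)/def2-SVP in the gas phase. The blind forecast of -58.0 kcal/mol for the reaction energy in electronic energy between the separate, relaxed molecules of the two sides at ωB97M-V/def2-TZVP//B3LYP-D3(BJ)/def2-SVP in the gas phase turned out 37.0 kcal/mol too high. The path itself has a -88.1 kcal/mol reaction energy in electronic energy between the minima at the two ends of the path at ωB97M-V/def2-TZVP//B3LYP-D3(BJ)/def2-SVP in the gas phase. Its two ends also carry a -82.0 kcal/mol reaction energy in electronic energy between the minima at the two ends of the path at B3LYP-D3(BJ)/def2-SVP in the gas phase.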